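`C[C:4]#[N+:8][CH2-:6].C[C:7]#[C:3]C1CCC1`

Two bonds have to be made, C4-C3 and C6-C7, in `C[C:4]#[N+:8][CH2-:6].C[C:7]#[C:3]C1CCC1>>C[C:4]1=[N:8][CH2:6][C:7](C)=[C:3]1C1CCC1`. As drawn, from left to right, this step is a 1,3-dipolar cycloaddition of a nitrile ylide to an alkyne. In the nitrile ylide, C4 carries a methyl group and is triply bonded to N8, which bears the formal positive charge; N8 is singly bonded to C6, a methylene end with the formal negative charge. In the alkyne, C7 carries a methyl group, C3 carries a cyclobutyl group, and a triple bond joins the two. The new bond C4-C3 forms between the methyl-bearing carbon of the ylide and the cyclobutyl-bearing carbon of the alkyne. The new bond C6-C7 forms between the methylene end and the methyl-bearing carbon of the alkyne. As drawn, the step breaks no bond outright: C3-C7 drops to a double bond, and the link between C4 and N8 goes from triple to double. New in the product is a five-membered ring of C4, N8, C6, C7 and C3, free of formal charges, in which C6 is a ring methylene. The geometries come from B3LYP-D3(BJ)/def2-SVP; the barriers, electronic energies in the gas phase, count from the separated molecules. The barrier of this step: 11.0 kcal/mol at M06-2X/def2-TZVP; 10.4 kcal/mol at ωB97M-V/def2-TZVP; the move, -0.6 kcal/mol. Over 143 steps of the class, computed alike, that change has a median of -0.4 kcal/mol; its middle eight tenths run from -0.7 kcal/mol to 0.0 kcal/mol: this step lies inside that span. The class's median move is small, -0.4 kcal/mol, so it is the allowance that counts; for a next step of this class computed alike, add the class's median to its barrier at M06-2X/def2-TZVP and allow 0.4 kcal/mol either way for the barrier at ωB97M-V/def2-TZVP: of the steps counted, eight of ten or more bear that out. Two distances for this step: 0.6 kcal/mol between its barriers at M06-2X/def2-TZVP and at ωB97M-V/def2-TZVP as they stand, 0.2 kcal/mol once the median is added (10.6 kcal/mol): the latter is within the allowance. This step is one of the 143 steps counted.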